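The trifluoromethoxy member is drawn as `O=[C:7]1[CH2:4]/[C:8](=C/OC(F)(F)F)[O:6]1>>O=[C:7]=[O:6].FC(F)(F)OC=[C:8]=[CH2:4]`, and the benzyl member as `O=[C:7]1[CH2:4]/[C:8](=C/Cc2ccccc2)[O:6]1>>O=[C:7]=[O:6].C(Cc1ccccc1)=[C:8]=[CH2:4]`. The two reactions drawn here belong to one class: read from left to right, each is a loss of carbon dioxide from a 4-alkylidene beta-lactone to an allene. The single change between the two structures is the group on the exocyclic alkene carbon: a trifluoromethoxy group, bound through its oxygen, in the trifluoromethoxy member, and a benzyl group, bound through its methylene carbon, in the benzyl member. Each reactant contains a four-membered lactone ring with an exocyclic carbon-carbon double bond. The ring runs from the carbonyl carbon C7 through the methylene carbon C4 and the alkylidene carbon C8 to the ring oxygen O6, which closes back on C7. No bond forms in either reaction. Two ring bonds break, C4-C7 and O6-C8. C4-C8 rises to a double bond, and C7-O6 rises to a double bond. The changed group stands on none of these four ring atoms: it sits on the alkene carbon double-bonded to C8, next to an atom that loses a bond. C7 leaves with O6 and its carbonyl oxygen as carbon dioxide. The allene has C4 as its methylene end, C8 as its central atom, and the alkene carbon, bearing one hydrogen and the changed group, as its other end. The level and the medium stay the same throughout: B3LYP-D3(BJ)/def2-SVP, in the gas phase; both kinds of energy are computed on one set of geometries, optimised at B3LYP-D3(BJ)/def2-SVP, with the harmonic frequencies from there; at 1.0 kcal/mol or less a gap counts as too close to call; the two barriers have the same kind of zero: the reactant at its lowest located minimum; a free energy here means 298.15 K and an ideal gas at 1 atm for every molecule. In electronic energy the calculation gives 54.5 kcal/mol for the trifluoromethoxy member and 44.3 kcal/mol for the benzyl member; the benzyl member's is the lower by 10.2 kcal/mol. For the trifluoromethoxy member the barrier in free energy is 50.7 kcal/mol, for the benzyl member it is 41.3 kcal/mol; between the two lies a gap of 9.4 kcal/mol, the benzyl member being the lower. Going from electronic energy to free energy, the barrier of the trifluoromethoxy member moves by -3.8 kcal/mol, that of the benzyl member by -3.0 kcal/mol; taken as the benzyl member's barrier less the trifluoromethoxy member's, the gap is -10.2 kcal/mol in electronic energy and -9.4 kcal/mol in free energy, a move of 0.8 kcal/mol. Taking the counted pairs of the class together, 59 pairs of 50 reactions, a single barrier moves by a median of 4.0 kcal/mol, the gap of a pair by a median of 0.6 kcal/mol, signs left aside; eight of ten gaps stay within 0.8 kcal/mol; counted over the 42 pairs whose gap is called in electronic energy: the same order in free energy in 38, the other order in none, too close to call in 4; the count takes in this pair too. Should a further pair of this class come up, carry the gap over from electronic energy to free energy unchanged and allow 0.8 kcal/mol, which covers eight cases of ten; a single barrier is another matter: its median move, 4.0 kcal/mol, is at least twice the gap's, 0.6 kcal/mol; none of these numbers says how accurate the harmonic treatment is. This pair's gap moves by 0.8 kcal/mol, within the allowance of 0.8 kcal/mol; the benzyl member has the lower barrier in electronic energy and in free energy alike: the order holds.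

How often such an estimate holds was counted on some computed cases of the class; for further cases it may hold less often.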